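Start with the groups at the reacting atoms, and keep the drawing in front of you: `c1cc([C:3]#[N+:4][CH-:5][C:2]2=[C:8]([CH3:1])CCC2)ccn1>>c1cc(/[CH:3]=[N:4]/[CH:5]=[C:2]2/CCC[C:8]2=[CH2:1])ccn1`. As drawn, from left to right, this step is a [1,6] shift of hydrogen from a methyl group, cis to the dipole on the far carbon of the vinyl group, to the nitrile carbon of a C-vinyl nitrile ylide, giving a 2-azatriene.

What does C1 carry in the reactant? It is a methyl carbon with three hydrogens, H1 among them, and it is bonded to C8. C8 is a carbon of a cyclopentene, double-bonded to C2, and three ring methylene groups link C8 to C2 the other way round the five-membered ring. Now go outward from C2. It carries C5, a carbon with one hydrogen and the formal negative charge. C5 is bonded to N4, which has the formal positive charge and a triple bond to C3. And what sits on C3? You find a pyridine ring, joined through the carbon opposite the ring nitrogen, and C3 has no hydrogen at all.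

Which bonds must change? H1-C1 breaks and H1-C3 forms: H1 passes from C1 to C3, across the chain of atoms you have just walked. What happens to the carbon skeleton in the same step? C1-C8 rises to a double bond, and C1 becomes a terminal methylene group on C8. C8-C2 drops to a single bond. C2-C5 rises to a double bond, which stands outside the ring. The nitrile carbon and its nitrogen, triple-bonded in the reactant, are double-bonded in the product, and the product carries no formal charges.

Every structure stays as optimised in the gas phase; a solvent model changes the energy alone; the zero of every barrier is the reactant at its lowest located minimum; the barriers told here are electronic energies, all at B3LYP-D3(BJ)/def2-SVP. For this step a barrier of 14.4 kcal/mol in the gas phase stands beside one of 15.7 kcal/mol in a conductor-like polarizable continuum model of acetonitrile: the change of medium shifts the barrier by +1.3 kcal/mol. Among the steps counted for the class, 166 in all, eight of ten shifts lie from +0.8 kcal/mol to +1.5 kcal/mol, around a median of +1.2 kcal/mol; this step is one of the counted; it lies within that span. Should a further step of the class come up, the estimate of the barrier in the conductor-like model of acetonitrile is the value in the gas phase plus 1.2 kcal/mol, the margin being 0.4 kcal/mol, the span's greatest distance from the median; such a margin leaves the continuum model's own error aside. Carried out on this step, the rule gives 14.4 kcal/mol plus 1.2 kcal/mol, that is 15.6 kcal/mol, beside 15.7 kcal/mol computed in the conductor-like model of acetonitrile; the gap, 0.1 kcal/mol, lies inside the margin; without the 1.2 kcal/mol of the rule the gap is 1.3 kcal/mol.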